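What is the barrier of the step `C[CH:9]=[N+:4]=[N-:6].COC(OC)[C:2](C)=[CH2:8]>>COC(OC)[C@@:2]1(C)[C@H:9](C)[N:4]=[N:6][CH2:8]1`, given that one saddle point can be quoted as several different numbers?

Two bonds have to form, C9-C2 and N6-C8, and C9-N4 and C2-C8 each drop to a single bond. The diazo carbon C9 carries a methyl group and a hydrogen, C2 carries a methyl group and the dimethoxymethyl group, and C8 is the methylene end of the alkene. C2, C9, N4, N6 and C8 then make up a ring of five atoms in the product, and the formal charges on N4 and N6 are gone. As drawn, from left to right, this step is a 1,3-dipolar cycloaddition of a diazo compound to an alkene.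

Three questions stand open. How high is the saddle point above the separated molecules? How far does that number move with the kind of energy and with the level of theory? Where does the step end?

Energies are given in electronic energy at ωB97M-V/def2-TZVP//B3LYP-D3(BJ)/def2-SVP in the gas phase and a barrier is counted from the separated molecules, unless something else is named. On that footing, the calculation finds a 15.4 kcal/mol barrier above the separated molecules, in electronic energy at ωB97M-V/def2-TZVP//B3LYP-D3(BJ)/def2-SVP in the gas phase.

Now the kind of energy, starting from this bare electronic value. Zero-point energy is the vibrational energy that a molecule retains even in its lowest vibrational state. With it, the saddle point shows a 17.4 kcal/mol barrier above the separated molecules, in electronic energy with zero-point energy at ωB97M-V/def2-TZVP//B3LYP-D3(BJ)/def2-SVP in the gas phase. Stated as a shift, the barrier, counted from the separated molecules, rises by 2.0 kcal/mol when electronic energy with zero-point energy takes the place of electronic energy at B3LYP-D3(BJ)/def2-SVP in the gas phase. Enthalpy comes next, with a 16.4 kcal/mol barrier above the separated molecules, in enthalpy at ωB97M-V/def2-TZVP//B3LYP-D3(BJ)/def2-SVP in the gas phase. As a shift, the barrier, counted from the separated molecules, moves by 1.0 kcal/mol when enthalpy takes the place of electronic energy at B3LYP-D3(BJ)/def2-SVP in the gas phase: the two values count as about the same. Free energy comes next, with a 31.2 kcal/mol barrier above the separated molecules, in free energy (harmonic, 1 atm) at ωB97M-V/def2-TZVP//B3LYP-D3(BJ)/def2-SVP in the gas phase. The barrier, counted from the separated molecules, rises by 15.8 kcal/mol when free energy (harmonic, 1 atm) takes the place of electronic energy at B3LYP-D3(BJ)/def2-SVP in the gas phase. The treatment of low modes is the next choice, and the Grimme form gives a 31.4 kcal/mol barrier above the separated molecules, in free energy (low modes after Grimme, 1 atm) at ωB97M-V/def2-TZVP//B3LYP-D3(BJ)/def2-SVP in the gas phase. The final choice is the standard state, and the harmonic treatment gives a 29.3 kcal/mol barrier above the separated molecules, in free energy (harmonic, 1 M) at ωB97M-V/def2-TZVP//B3LYP-D3(BJ)/def2-SVP in the gas phase. The Grimme form gives a 29.5 kcal/mol barrier above the separated molecules, in free energy (low modes after Grimme, 1 M) at ωB97M-V/def2-TZVP//B3LYP-D3(BJ)/def2-SVP in the gas phase.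

Next comes the level of theory, on unchanged geometries. One set of structures, the saddle point and the minima on both sides as optimised at B3LYP-D3(BJ)/def2-SVP, gives a barrier in electronic energy above the separated molecules in the gas phase of 11.6 kcal/mol at B3LYP-D3(BJ)/def2-SVP, 11.1 kcal/mol at PBE0-D3(BJ)/def2-SVP, 15.0 kcal/mol at ωB97X-D/6-311+G(d,p), 17.5 kcal/mol at ωB97X-D/def2-TZVP and 15.4 kcal/mol at ωB97M-V/def2-TZVP. Taken one by one against the geometry's own level, in electronic energy in the gas phase, the change from B3LYP-D3(BJ)/def2-SVP to PBE0-D3(BJ)/def2-SVP//B3LYP-D3(BJ)/def2-SVP moves the barrier, counted from the separated molecules, by 0.5 kcal/mol: the two values count as about the same. Next, in electronic energy in the gas phase, the change from B3LYP-D3(BJ)/def2-SVP to ωB97X-D/6-311+G(d,p)//B3LYP-D3(BJ)/def2-SVP raises the barrier, counted from the separated molecules, by 3.4 kcal/mol. Finally, in electronic energy in the gas phase, the change from B3LYP-D3(BJ)/def2-SVP to ωB97X-D/def2-TZVP//B3LYP-D3(BJ)/def2-SVP raises the barrier, counted from the separated molecules, by 5.9 kcal/mol.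

What remains is the end of the step, the product `COC(OC)[C@]1(C)CN=N[C@H]1C`. The calculation gives a reaction energy of -35.3 kcal/mol between the minima at the two ends of the path, in electronic energy at ωB97M-V/def2-TZVP//B3LYP-D3(BJ)/def2-SVP in the gas phase. The optimised path shows a reaction energy of -27.7 kcal/mol between the minima at the two ends of the path, in electronic energy at B3LYP-D3(BJ)/def2-SVP in the gas phase.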